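What exactly changes between these two molecules, and which atoms take part?

Let us read the groups off the drawing before anything else: `Cc1ccc([C:2](=[O:5])[SiH3:6])cc1>>Cc1ccc([C:2][O:5][SiH3:6])cc1`. As drawn, from left to right, this step is a 1,2-shift of silicon from carbon to oxygen in an acylsilane.

Take the left side atom by atom. C2 is a carbonyl carbon with three partners: O5 through a double bond, Si6 through a single bond, and a carbon of a six-membered benzene ring. That ring carries a methyl group para to C2. Si6 has C2 and three hydrogens around it, which together make up a silyl group, and O5 has C2 as its one partner.

Now look at the right side, where the molecule is a carbene with a silyloxy group. C2 has two partners there, the ring carbon and O5, and it bears no hydrogen and no drawn charge. O5 has two partners, standing as a bridge between C2 and Si6. Si6-O5 is the new bond on this side. Si6-C2 is gone. C2-O5 drops to a single bond.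

The energies are electronic, in the gas phase; a reaction energy is the difference between the reactant and the product, each at its lowest located minimum; both levels are run on one set of geometries, from B3LYP-D3(BJ)/def2-SVP. This step's reaction energy is 31.0 kcal/mol at B3LYP/def2-SVP and 32.7 kcal/mol at B3LYP-D3(BJ)/def2-SVP; that is a shift of +1.7 kcal/mol. Within the class, over 105 counted steps, the same change of level shifts the reaction energy by +1.8 kcal/mol in the median, by +0.9 kcal/mol to +2.8 kcal/mol in eight of ten; this step is among those counted and lies inside that span. Given a further step of the class, add 1.8 kcal/mol to the value at B3LYP/def2-SVP, and the result estimates its reaction energy at B3LYP-D3(BJ)/def2-SVP; the margin is 1.0 kcal/mol, that span's farthest reach from its median; it is the shift's spread that the margin measures: how near either level comes to the true value is another matter. Worked on this step, 31.0 kcal/mol plus 1.8 kcal/mol makes 32.8 kcal/mol, where B3LYP-D3(BJ)/def2-SVP gives 32.7 kcal/mol; the difference, 0.1 kcal/mol, is inside the margin.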